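`COC(=O)CC[C@:5]1([Cl:3])[N:1]=[N:8]1`

Look at the carbon that matters, C5. It carries a chlorine atom, Cl3, and a chain of two methylene groups ending in a methyl ester, and it is also the one carbon of a three-membered ring closed by N1 and N8. The step as drawn is `COC(=O)CC[C@:5]1([Cl:3])[N:1]=[N:8]1>>COC(=O)CC[C:5][Cl:3].[N:1]#[N:8]`. As drawn, from left to right, this step is a loss of dinitrogen from a diazirine to a carbene.

On the left stands one molecule, `COC(=O)CC[C:5]1([Cl:3])[N:1]=[N:8]1`. Its ring holds one carbon and two nitrogens, and N1 and N8 are joined by a double bond. Neither nitrogen carries a group of its own: each has C5 and the other nitrogen as its neighbours. The ester group stands two methylene groups away from C5 and is attached to no reacting atom.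

On the right stand two molecules. One is the carbene `COC(=O)CC[C:5][Cl:3]`, with C5 drawn with two neighbours, Cl3 and the methylene group of the chain. The other is dinitrogen, `[N:1]#[N:8]`, made up of N1 and N8. Two bonds break, C5-N1 and C5-N8, and with them the ring is gone. N1-N8 rises to a triple bond. No bond forms between atoms that were apart on the left. Every atom is drawn without a formal charge on both sides.

One set of geometries, optimised at B3LYP-D3(BJ)/def2-SVP, serves both levels; the energies are electronic, in the gas phase; a reaction energy is the difference between the separate, relaxed molecules of the two sides. The reaction energy of this step is 14.1 kcal/mol at B3LYP-D3(BJ)/def2-SVP, 8.2 kcal/mol at ωB97M-V/def2-TZVP; the shift is -5.9 kcal/mol. Among the 107 steps counted for this class, the shift has its median at -6.2 kcal/mol; -6.8 kcal/mol to -5.3 kcal/mol holds eight of ten; among those counted, this step lies inside that span. On a further step of the class, take 6.2 kcal/mol off the value at B3LYP-D3(BJ)/def2-SVP, and the result estimates its reaction energy at ωB97M-V/def2-TZVP, usually to within 0.9 kcal/mol, as far as that span reaches from the median; the margin tells how well the one level can stand in for the other in this class, not how accurate either is. Worked on this step, 14.1 kcal/mol less 6.2 kcal/mol makes 7.9 kcal/mol, against 8.2 kcal/mol at ωB97M-V/def2-TZVP, a gap of 0.3 kcal/mol, inside the margin.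

How often such an estimate holds was counted on some computed cases of the class; for further cases it may hold less often.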